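`Cl[C:6]#[N+:8][O-:3].C[C:4](c1ccc(OC(F)(F)F)cc1)=[S:5]>>C[C@:4]1(c2ccc(OC(F)(F)F)cc2)[O:3][N:8]=[C:6](Cl)[S:5]1`

`[CH:6]#[N+:8][O-:3].C[C:4](c1ccc(OC(F)(F)F)cc1)=[S:5]>>C[C@@:4]1(c2ccc(OC(F)(F)F)cc2)[O:3][N:8]=[CH:6][S:5]1`

One class holds both reactions shown: taken from left to right as drawn, either one is a 1,3-dipolar cycloaddition of a nitrile oxide to a thiocarbonyl group.

One swap between the two: the chloro member carries a chlorine atom on C6, the hydrogen member a hydrogen atom on C6. The left-hand side of each has two molecules. One is the nitrile oxide, the chain C6, N8, O3, with a triple bond C6-N8, a positive formal charge on N8 and a negative one on O3. The other is the thiocarbonyl compound, the same in both members: C4 is double-bonded to S5 and also carries a methyl group and a benzene ring with a trifluoromethoxy group para to C4. The right-hand side of each has one molecule, a five-membered ring running C4, O3, N8, C6, S5 and back to C4, with no formal charges. The new bonds in both members are C6-S5 and O3-C4. No pair of bonded atoms comes apart. C6-N8, triple on the left, is double on the right, and S5-C4 drops to a single bond. On the left-hand side the changed group sits on C6, the end carbon of the nitrile oxide. On the right-hand side it sits on C6 again, the ring carbon between N8 and S5. On both sides, then, the group stands directly on an atom whose bonds change.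

The level B3LYP-D3(BJ)/def2-SVP and the gas phase are common to the four reaction energies; for both members the reaction energy is taken between the separate, relaxed molecules of the two sides, right-hand side less left-hand side; lower means more negative or less positive, and a lower member is named only where the two differ by more than 1.0 kcal/mol; the four numbers rest on the structures optimised at B3LYP-D3(BJ)/def2-SVP, on which the harmonic frequencies are computed at the same level; zero-point correction means adding, for each molecule, the energy that its harmonic vibrations keep at absolute zero.

The reaction energies in electronic energy are -44.8 kcal/mol (the chloro member) and -36.6 kcal/mol (the hydrogen member); the difference comes to 8.2 kcal/mol, and the lower value belongs to the chloro member.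

In the zero-point-corrected energy the chloro member shows a reaction energy of -42.3 kcal/mol, the hydrogen member one of -32.9 kcal/mol: a difference of 9.4 kcal/mol, and the chloro member lies lower.

The hydrogen member's reaction energy less the chloro member's equals the energy of an exchange on paper, in which the hydrogen member's reaction runs forwards and the chloro member's backwards.

Between electronic energy and the zero-point-corrected energy the shifts in reaction energy are +2.5 kcal/mol for the chloro member, +3.7 kcal/mol for the hydrogen member; with its sign, the difference is +8.2 kcal/mol before and +9.4 kcal/mol after the change, 1.2 kcal/mol apart.

For 83 pairs from 59 reactions of the class, by size, reaction energies shift by 3.6 kcal/mol in the median and differences change by 0.8 kcal/mol; eight in ten differences change by no more than 1.2 kcal/mol; 55 pairs can be ranked in electronic energy, and in the zero-point-corrected energy the ranking is unchanged in 52, reversed in none and lost, as too close, in 3; this pair was itself counted.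

In the case of one more pair from this class, estimate the difference in the zero-point-corrected energy by the one in electronic energy; eight times out of ten the two lie within 1.2 kcal/mol; the ranking is kept in 52 of 55 ranked pairs; for a single reaction energy the median shift is 3.6 kcal/mol, two times the difference's 0.8 kcal/mol or more; the 1.2 kcal/mol reflects how the differences scatter, not how accurate the harmonic treatment is.

This pair's own difference changes by 1.2 kcal/mol between the two settings, within the rule's 1.2 kcal/mol; the chloro member stays the lower member, in electronic energy and in the zero-point-corrected energy.

How often such an estimate holds was counted on some computed cases of the class; for further cases it may hold less often.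

With the geometries unchanged, a better level, ωB97M-V/def2-TZVP, gives electronic reaction energies of -54.7 kcal/mol for the chloro member and -45.0 kcal/mol for the hydrogen member.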